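`C[CH:9]=[C:1]=O.CC(C)[C:7](C)=[C:4]=O>>CC(C)[C@:7]1(C)[C:1](=O)[C@@H:9](C)[C:4]1=O`

`CO[CH:9]=[C:1]=O.CC(C)[C:7](C)=[C:4]=O>>CO[C@H:9]1[C:1](=O)[C@:7](C)(C(C)C)[C:4]1=O`

The two reactions shown share their class: either one, taken from left to right as drawn, is a [2+2] cycloaddition of two ketenes to a cyclobutane-1,3-dione.

Both the methyl member and the methoxy member have one ketene in common on the left-hand side: C7 carries a methyl group and an isopropyl group and is double-bonded to C4, the carbonyl carbon of that ketene. The other ketene on the left-hand side has its double bond between C9 and C1, with C1 as its carbonyl carbon and with a hydrogen and the varied group on C9. The right-hand side of each reaction is one molecule, a cyclobutane-1,3-dione, whose four-membered ring consists of C7, C1, C9 and C4 in that sequence, with carbonyl groups at C1 and C4. The bonds C9-C4 and C1-C7 are new on the right-hand side. The carbon-carbon double bonds of the two ketenes are gone: C9-C1 drops to a single bond, and C7-C4 drops to a single bond. The one group that changes is the substituent on C9: a methyl group in the methyl member, a methoxy group in the methoxy member. On each side it sits directly on C9, an atom whose bonds change: on a ketene carbon on the left-hand side, on a ring carbon on the right-hand side.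

The structures of reactants and products were optimised once, at B3LYP-D3(BJ)/def2-SVP, and their harmonic frequencies come from that level too; both reaction energies are defined alike: the difference between the separate, relaxed molecules of the two sides, with the left-hand side subtracted; which member has the lower, that is the more negative, reaction energy is said only for differences above 1.0 kcal/mol; only the kind of energy changes; level and medium stay B3LYP-D3(BJ)/def2-SVP and the gas phase; in the free energies the temperature is 298.15 K and each molecule is an ideal gas at 1 atm; two molecules end as one in both reactions: translation and rotation are given up for vibration, a loss of entropy that the free energy counts and the electronic energy does not. Taken in electronic energy, the reaction energy is -32.1 kcal/mol in the methyl member's case and -36.5 kcal/mol in the methoxy member's; the difference comes to 4.4 kcal/mol, and the lower value belongs to the methoxy member. In free energy the methyl member shows a reaction energy of -15.1 kcal/mol, the methoxy member one of -19.3 kcal/mol: the methoxy member is lower in reaction energy by 4.2 kcal/mol. Subtracting the methyl member's reaction energy from the methoxy member's gives the energy of a formal exchange: the methoxy member's reaction forwards, the methyl member's backwards. The shifts from electronic energy to free energy are +17.0 kcal/mol (the methyl member) and +17.2 kcal/mol (the methoxy member): the difference goes from -4.4 kcal/mol to -4.2 kcal/mol, a change of 0.2 kcal/mol. For this class the count runs over 31 pairs, which draw on 32 reactions: a pair's difference changes by a median of 0.5 kcal/mol, against 16.9 kcal/mol for a reaction energy alone, both as sizes; in eight pairs out of ten the change is 0.8 kcal/mol or less; for the 25 pairs that can be ranked in electronic energy, the ranking in free energy is the same in 24, reversed in none and too close to call in 1; this pair is part of that count. For a pair of the class that was not counted, the difference in free energy can be put equal to the one in electronic energy, a rule that is off by 0.8 kcal/mol or less eight times out of ten; the ranking is kept in 24 of 25 ranked pairs; single reaction energies are shifted at least twice as much, 16.9 kcal/mol against 0.5 kcal/mol in the median; the 0.8 kcal/mol reflects how the differences scatter, not how accurate the harmonic treatment is. Carried over unchanged, this pair's difference would be off by 0.2 kcal/mol, within the 0.8 kcal/mol allowed; in electronic energy as in free energy, the lower reaction energy belongs to the methoxy member.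

How often such an estimate holds was counted on some computed cases of the class; for further cases it may hold less often.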